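`c1cncc([C:1]([CH:2]=[C:9]=[O:8])=[O:6])c1.[CH:4]#[CH:3]>>c1cncc(-[c:1]2[cH:2][c:9](=[O:8])[cH:3][cH:4][o:6]2)c1`

`CC(=O)OC[C:1](=[O:6])[CH:2]=[C:9]=[O:8].[CH:4]#[CH:3]>>CC(=O)OC[c:1]1[o:6][cH:4][cH:3][c:9](=[O:8])[cH:2]1`

Taken from left to right as drawn, the one reaction is a [4+2] cycloaddition of an alpha-oxoketene with an alkyne to a 4H-pyran-4-one and so is the other.

The single change between the two reactions is the group on C1: a 3-pyridyl group in the 3-pyridyl member, an acetoxymethyl group in the acetoxymethyl member. On the left-hand side of each member, C1 is a ketone carbon double-bonded to O6 and singly bonded to C2. C2 carries one hydrogen and is double-bonded to C9, and C9 is double-bonded to O8. Beside this molecule stands the alkyne, with a triple bond between C4 and C3 and one hydrogen on each carbon. The right-hand side of each member is one molecule, a six-membered ring with one oxygen in it. The ring runs from O6 through C1, C2, C9, C3 and C4 back to O6, and O8 stands on C9 outside the ring. The new bonds are O6-C4 and C9-C3, and as drawn none breaks outright. O6-C1 drops to a single bond, C2-C9 drops to a single bond, C1-C2 rises to a double bond, and C4-C3 is a double bond on the right-hand side. On both sides the changed group stands directly on C1, an atom whose bonds change. C1 is next to O6, which carries the new bond O6-C4, and two bonds away from C9.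

A reaction energy is, for both members, the difference between the separate, relaxed molecules of the two sides, left-hand side subtracted from right-hand side; reaction energies are ranked with their signs, the more negative being the lower, and not ranked at 1.0 kcal/mol or less apart; only the level changes; the reaction energies stay electronic and in the gas phase; the four numbers rest on the structures optimised at B3LYP-D3(BJ)/def2-SVP.

At B3LYP/def2-SVP the reaction energy of the 3-pyridyl member is -59.2 kcal/mol and that of the acetoxymethyl member -57.5 kcal/mol; the two differ by 1.7 kcal/mol, with the 3-pyridyl member the lower.

At B3LYP-D3(BJ)/def2-SVP the 3-pyridyl member shows a reaction energy of -63.9 kcal/mol, the acetoxymethyl member one of -61.4 kcal/mol; the two differ by 2.5 kcal/mol, with the 3-pyridyl member the lower.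

The acetoxymethyl member's reaction energy less the 3-pyridyl member's equals the energy of an exchange on paper, in which the acetoxymethyl member's reaction runs forwards and the 3-pyridyl member's backwards.

Between B3LYP/def2-SVP and B3LYP-D3(BJ)/def2-SVP the shifts in reaction energy are -4.7 kcal/mol for the 3-pyridyl member, -3.9 kcal/mol for the acetoxymethyl member: the difference goes from +1.7 kcal/mol to +2.5 kcal/mol, a change of 0.8 kcal/mol.

In this class, where 333 pairs of 229 reactions are counted, one reaction energy shifts by 6.0 kcal/mol and a pair's difference by 0.3 kcal/mol (median sizes); in eight pairs out of ten the difference changes by 0.9 kcal/mol at most; a lower member can be named at B3LYP/def2-SVP in 228 pairs: at B3LYP-D3(BJ)/def2-SVP the same member is lower in 212, the other in none, and the call is too close in 16; that count includes this pair.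

Looking ahead to the next pair of this class, the difference at B3LYP-D3(BJ)/def2-SVP can be put equal to the one at B3LYP/def2-SVP, a rule that is off by 0.9 kcal/mol or less eight times out of ten; the ranking is kept in 212 of 228 ranked pairs; for a single reaction energy the median shift is 6.0 kcal/mol, two times the difference's 0.3 kcal/mol or more; the counts compare one setting with the other and give no verdict on either level.

For this pair the rule is off by 0.8 kcal/mol, a miss within the 0.9 kcal/mol that covers eight pairs in ten; the 3-pyridyl member stays the lower member, at B3LYP/def2-SVP and at B3LYP-D3(BJ)/def2-SVP.

How often such an estimate holds was counted on some computed cases of the class; for further cases it may hold less often.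

B3LYP-D3(BJ)/def2-SVP puts the reaction energies too low: on the same geometries ωB97M-V/def2-TZVP gives -56.4 kcal/mol for the 3-pyridyl member and -56.4 kcal/mol for the acetoxymethyl member. By those values the two reaction energies are too close to rank.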